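`[H]/N=[C:1]([O:4]N)/[CH:8]=[CH:7]\C`

Bonds to sort out here: C7-O4 forms and C1-O4 breaks, in `[H]/N=[C:1]([O:4]N)/[CH:8]=[CH:7]\C>>C[CH:7]([O:4]N)[CH:8]=[C:1]=N`. The bonds that change in this step: a carbon-oxygen bond forms, a carbon-oxygen bond breaks, a carbon-carbon single bond becomes a double bond and a carbon-carbon double bond becomes a single bond; the members of its class, steps that start from one molecule, drawn from two public data sets and recomputed here, share this pattern. Of a structure only the changing bonds, and which of them have an atom in common, decide on membership; 10 non-hydrogen atoms is the largest member's size.

The reactant is one open chain, with no ring anywhere in the drawing. C1 is an imine carbon: it carries a double bond to a nitrogen with one hydrogen on it, a single bond to O4 and a single bond to C8. O4 bears an amino group, joined through an oxygen-nitrogen single bond. C8 and C7 make up an alkene: C8 has one hydrogen, C7 has one hydrogen and a methyl group. O4 has to leave C1 and attach to C7, the methyl-bearing end of the alkene, two bonds away from C1 along the carbon chain. At the saddle point the reacting atoms form a ring of four atoms: C1, O4, C7 and C8. C8-C7 drops to a single bond, and C1-C8 rises to a double bond. New in the product: C7 is a saturated carbon bearing O4, its methyl group and its hydrogen, and C1 bears two double bonds, one to C8 and one to the nitrogen: a ketenimine.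

Gas phase, electronic energies, barriers from the minimum at the reactant end of the path; the geometries come from B3LYP-D3(BJ)/def2-SVP. +4.9 kcal/mol: by so much this step's barrier moves from B3LYP-D3(BJ)/def2-SVP, 59.5 kcal/mol, to ωB97M-V/def2-TZVP, 64.4 kcal/mol. The class's own record, 302 steps computed alike: a median move of +0.7 kcal/mol, eight of ten from -1.5 kcal/mol to +4.4 kcal/mol: this step lies over the upper end of that span. Between B3LYP-D3(BJ)/def2-SVP and ωB97M-V/def2-TZVP the class moves by +0.7 kcal/mol in the median, less than the scatter around it: what counts on a next step of this class computed alike is the allowance, 3.7 kcal/mol around the barrier at B3LYP-D3(BJ)/def2-SVP with the median added: it held in eight of ten or more of these steps. Taken as it is, this step's barrier at B3LYP-D3(BJ)/def2-SVP misses the one at ωB97M-V/def2-TZVP by 4.9 kcal/mol; the sum with the median, 60.2 kcal/mol, is 4.2 kcal/mol off, outside the allowance. The 302 steps counted include this step.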